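I start from the drawing. The reactant is `C[CH:5](C)[NH:4][CH2:1][C:8](N)=O`. C5 carries two methyl groups, the hydrogen H5 and the nitrogen N4. N4 keeps one hydrogen of its own and is bonded on its other side to the methylene carbon C1. C1 is bonded to C8, the carbonyl carbon of a primary amide.

Now the products. One is `C[C-:5](C)[NH+:4]=[CH2:1]`, the other is `N[CH:8]=O`. I compare atom by atom. H5 sat on C5 and ends on C8. So C5-H5 breaks and C8-H5 forms. C8 leaves the chain, so C1-C8 breaks. That makes three bonds to watch. The piece that keeps N4 is drawn with a negative formal charge on C5, a positive one on N4 and a double bond from N4 to C1. The other piece takes the amide group and H5 with it.

I count the ring of reacting atoms. H5, C5, N4, C1, C8, and back to H5. Five atoms.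

My questions are these. Does H5 let go of C5 while it takes hold of C8, or does one of these events come by itself? Where on the path does the transition state lie? How high is the climb? Where do the atoms stand at the product end?

I need conventions before I go on. For the bonds, by bond order is meant the Wiberg bond order in the IAO basis. For the energies, barriers are counted from the minimum at the reactant end of the path; unless something else is named they are given in electronic energy, in the gas phase, at B3LYP-D3(BJ)/def2-SVP.

I take the hydrogen question. It concerns the two bonds that share H5. The calculation gives a plain answer: along the path C5-H5 and C8-H5 change together.

Next I go to the top of the path. I want to see how H5 stands between its two carbons there, and what distance separates C1 and C8. According to the calculation, the transition state comes at 49% of the stretch of the path in which the bonds change. Right beside it, at 51% of the stretch of the path in which the bonds change the electronic energy at B3LYP-D3(BJ)/def2-SVP in the gas phase is 64.1 kcal/mol above the minimum at the reactant end of the path, with C8-H5 at 1.25 Å (bond order 0.64), C5-H5 at 1.61 Å (0.27), C1-C8 at 2.11 Å (0.40).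

Now the height of the climb itself. The calculation gives a 64.1 kcal/mol barrier in electronic energy above the minimum at the reactant end of the path at B3LYP-D3(BJ)/def2-SVP in the gas phase. On the same geometries a second treatment gives a 71.9 kcal/mol barrier in electronic energy above the minimum at the reactant end of the path at ωB97M-V/def2-TZVP//B3LYP-D3(BJ)/def2-SVP in the gas phase.

What remains is the product end. I look at the same three contacts again. Is H5 seated on C8? What is left between H5 and C5? How wide is the gap between C1 and C8, and where does the energy stand? The calculation finds that at 99% of the stretch of the path in which the bonds change the electronic energy at B3LYP-D3(BJ)/def2-SVP in the gas phase is 51.6 kcal/mol above the minimum at the reactant end of the path, with C8-H5 at 1.12 Å (bond order 0.85), C5-H5 at 2.02 Å (0.05), C1-C8 at 2.59 Å (0.08).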